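`COC(=O)C[c:6]1[n:9][s:2][c:3](=O)[o:1]1`

I start with what is drawn. A methylene carrying the ester group sits on C6. C6 is bonded to O1 and N9. C3 carries a carbonyl oxygen and stands between S2 and O1. S2 is joined to N9. The ring has five atoms.

Here is the step: `COC(=O)C[c:6]1[n:9][s:2][c:3](=O)[o:1]1>>COC(=O)C[C:6]#[N+:9][S-:2].O=[C:3]=[O:1]`.

The step drawn here, read from left to right, is a loss of carbon dioxide from a 1,3,4-oxathiazol-2-one to a nitrile sulfide.

Two ring bonds break: C6-O1 and S2-C3. C3-O1 rises to a double bond, and the second product is carbon dioxide. C6-N9 is drawn as a triple bond on the right.

What would a forecaster make of this from the structures alone? The forecaster reasoned that carbon dioxide would be an extremely stable product. It reasoned that the nitrile sulfide would be a high-energy species, and it expected the two effects to nearly cancel in electronic energy. The reaction was expected to lean uphill. The forecaster thought the methylene would act as a mildly electron-withdrawing alkyl group. It expected that group to raise the barrier.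

Now I need a convention: barriers are counted from the reactant at its lowest located minimum; unless something else is named they are given in electronic energy, in the gas phase, at ωB97M-V/def2-TZVP//B3LYP-D3(BJ)/def2-SVP.

I begin with the bare electronic energy. The calculation finds a barrier of 41.3 kcal/mol in electronic energy above the reactant at its lowest located minimum at ωB97M-V/def2-TZVP//B3LYP-D3(BJ)/def2-SVP in the gas phase.

The blind forecast of 31.0 kcal/mol for the barrier in electronic energy above the reactant at its lowest located minimum at ωB97M-V/def2-TZVP//B3LYP-D3(BJ)/def2-SVP in the gas phase was 10.3 kcal/mol too low.

Next I go through the kinds of energy, one at a time. With zero-point energy I write down a barrier of 39.1 kcal/mol in electronic energy with zero-point energy above the reactant at its lowest located minimum at ωB97M-V/def2-TZVP//B3LYP-D3(BJ)/def2-SVP in the gas phase. Enthalpy comes next, with a barrier of 39.7 kcal/mol in enthalpy above the reactant at its lowest located minimum at ωB97M-V/def2-TZVP//B3LYP-D3(BJ)/def2-SVP in the gas phase.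

I take the free energy of activation as the gap in free energy between the saddle point and the reactant, the quantity on which a rate constant depends.

For the harmonic treatment I note a barrier of 38.2 kcal/mol in free energy (harmonic, 1 atm) above the reactant at its lowest located minimum at ωB97M-V/def2-TZVP//B3LYP-D3(BJ)/def2-SVP in the gas phase. Low modes after Grimme give a barrier of 38.4 kcal/mol in free energy (low modes after Grimme, 1 atm) above the reactant at its lowest located minimum at ωB97M-V/def2-TZVP//B3LYP-D3(BJ)/def2-SVP in the gas phase. Then the standard state: I now have a barrier of 38.2 kcal/mol in free energy (harmonic, 1 M) above the reactant at its lowest located minimum at ωB97M-V/def2-TZVP//B3LYP-D3(BJ)/def2-SVP in the gas phase, and beside it a barrier of 38.4 kcal/mol in free energy (low modes after Grimme, 1 M) above the reactant at its lowest located minimum at ωB97M-V/def2-TZVP//B3LYP-D3(BJ)/def2-SVP in the gas phase.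

I keep the geometries and change the level.

The barrier in electronic energy above the reactant at its lowest located minimum in the gas phase, always with the saddle point and the minima on both sides as optimised at B3LYP-D3(BJ)/def2-SVP, comes to 34.3 kcal/mol at B3LYP-D3(BJ)/def2-SVP, 35.6 kcal/mol at B3LYP/6-31G(d), 41.4 kcal/mol at M06-2X/6-31G(d), 38.5 kcal/mol at ωB97X-D/6-311+G(d,p) and 41.3 kcal/mol at ωB97M-V/def2-TZVP.

I set each one against the geometry's own level. First, set against B3LYP-D3(BJ)/def2-SVP, B3LYP/6-31G(d)//B3LYP-D3(BJ)/def2-SVP raises the barrier, counted from the reactant at its lowest located minimum, by 1.3 kcal/mol, both in electronic energy in the gas phase. Then set against B3LYP-D3(BJ)/def2-SVP, ωB97X-D/6-311+G(d,p)//B3LYP-D3(BJ)/def2-SVP raises the barrier, counted from the reactant at its lowest located minimum, by 4.2 kcal/mol, both in electronic energy in the gas phase. And set against B3LYP-D3(BJ)/def2-SVP, M06-2X/6-31G(d)//B3LYP-D3(BJ)/def2-SVP raises the barrier, counted from the reactant at its lowest located minimum, by 7.1 kcal/mol, both in electronic energy in the gas phase.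

Solvent remains. I take the polar medium now: going from the gas phase to a conductor-like polarizable continuum model of acetonitrile at B3LYP-D3(BJ)/def2-SVP, in electronic energy, lowers the barrier, counted from the reactant at its lowest located minimum, by 1.9 kcal/mol. The second model of it follows: going from the gas phase to the SMD (solvation model based on density) continuum model of acetonitrile at B3LYP-D3(BJ)/def2-SVP, in electronic energy, lowers the barrier, counted from the reactant at its lowest located minimum, by 2.7 kcal/mol.

I turn to the other solvent. Here going from the gas phase to a conductor-like polarizable continuum model of toluene at B3LYP-D3(BJ)/def2-SVP, in electronic energy, moves the barrier, counted from the reactant at its lowest located minimum, by 1.0 kcal/mol, which counts as about the same. Its second model is the last entry: going from the gas phase to the SMD (solvation model based on density) continuum model of toluene at B3LYP-D3(BJ)/def2-SVP, in electronic energy, lowers the barrier, counted from the reactant at its lowest located minimum, by 1.5 kcal/mol.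

Where does the step lead?

The path carries an 18.8 kcal/mol reaction energy in electronic energy between the minima at the two ends of the path at ωB97M-V/def2-TZVP//B3LYP-D3(BJ)/def2-SVP in the gas phase.

The geometry's own level gives a 10.5 kcal/mol reaction energy in electronic energy between the minima at the two ends of the path at B3LYP-D3(BJ)/def2-SVP in the gas phase.

I then reach a 23.3 kcal/mol reaction energy in electronic energy between the separate, relaxed molecules of the two sides at ωB97M-V/def2-TZVP//B3LYP-D3(BJ)/def2-SVP in the gas phase.

The blind forecast of 2.0 kcal/mol for the reaction energy in electronic energy between the separate, relaxed molecules of the two sides at ωB97M-V/def2-TZVP//B3LYP-D3(BJ)/def2-SVP in the gas phase was 21.3 kcal/mol too low.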